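The reaction as drawn, `C[C:1](C)=[S+:4][O-:6].O=C/[CH:9]=[CH:8]/C(F)(F)F>>C[C:1]1(C)[S:4][O:6][C@H:8](C(F)(F)F)[C@H:9]1C=O`, places two methyl groups on C1 of the sulfine, a formyl group on C9 of the alkene and a trifluoromethyl group on C8.

As drawn, from left to right, this step is a 1,3-dipolar cycloaddition of a sulfine (a thiocarbonyl oxide) to an alkene.

The left side holds two separate molecules. The sulfine is a chain of three atoms, C1, S4 and O6, with C1-S4 drawn as a double bond, a formal positive charge on S4 and a formal negative charge on O6. The alkene is an unsaturated aldehyde whose C9-C8 double bond is drawn trans, with the formyl and trifluoromethyl groups on opposite sides of it. The right side holds one molecule, a saturated five-membered ring of the atoms C1, S4, O6, C8 and C9, in which sulfur and oxygen are neighbours. Two bonds are new on the product side: C1-C9 forms between the carbon of the sulfine and the carbon bearing the formyl group, and O6-C8 forms between the oxygen of the sulfine and the carbon bearing the trifluoromethyl group. C1-S4 drops to a single bond, and C9-C8 drops to a single bond. No pair of atoms bonded on the left is parted on the right. The product carries no formal charges. C8 and C9 each bear one hydrogen and are stereocentres in the product, each drawn with a defined configuration.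

In this class two molecules become one; both reaction energies are taken between the separate, relaxed molecules of the two sides, the reactant side's energy being taken off the product side's; everything here is at B3LYP-D3(BJ)/def2-SVP in the gas phase, the geometries and harmonic frequencies too. The correction of this step is +4.3 kcal/mol: its reaction energy is -37.1 kcal/mol in electronic energy and -32.8 kcal/mol with zero-point energy. Every vibration keeps some energy even at absolute zero, its zero-point energy; one molecule made from two has more vibrations than the two had together. Taking every class together, over 22,029 computed steps in which two molecules become one, none larger than 28 non-hydrogen atoms, +4.5 kcal/mol is the median correction, and from +3.4 kcal/mol to +5.6 kcal/mol lie four in five; for a similar step of a class not counted here: add 4.5 kcal/mol to its electronic reaction energy; margin 1.1 kcal/mol. That count is mostly of cycloadditions, though, and a whole class of any kind can lie outside its margin. Counting this class alone, 512 steps give a median correction of +4.7 kcal/mol, four in five between +4.3 kcal/mol and +5.1 kcal/mol; this step lies at the lower end of that range. With the class known, add 4.7 kcal/mol to a further step's electronic reaction energy to get the one with zero-point energy, with a margin of 0.4 kcal/mol (how far that range reaches from its median); it is the correction's spread that the margin measures: how accurate the reaction energy is at this level is another matter. On this step the coarser rule gives -32.6 kcal/mol against -32.8 kcal/mol computed: 0.2 kcal/mol apart, inside the coarser rule's margin of 1.1 kcal/mol. By the class's median, -37.1 kcal/mol plus 4.7 kcal/mol, the estimate for this step is -32.4 kcal/mol: a gap of 0.4 kcal/mol to the computed -32.8 kcal/mol, inside the class's margin of 0.4 kcal/mol; of the two the rule by the count of molecules lands nearer. The def2-SVP basis is too small for the bonds of oxidised sulfur. This step's electronic reaction energy is better taken from ωB97M-V/def2-TZVP, which on the same geometries gives -30.2 kcal/mol.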